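The bonds that have to be made and broken in this step can be read off the labelled reaction `CN(C)C(=O)[C@:9]12[CH:10]=[CH:11][C@H:3]([CH2:2][CH2:7]1)[C:4](C#N)=[C:8]2C#N>>CN(C)C(=O)[c:9]1[cH:10][cH:11][cH:3][c:4](C#N)[c:8]1C#N.[CH2:2]=[CH2:7]`. C9-C7 and C3-C2 break, and the drawing shows no bond forming between atoms that were unbonded in the reactant. The reactant is a bicycle with two bridgehead carbons, C9 and C3, joined by three bridges of two atoms each: C10 and C11, drawn with a double bond between them; C4 and C8, also drawn with a double bond; and the saturated pair C2 and C7. Each pair of bridges makes up a six-membered ring with the bridgeheads, so the drawing holds three such rings. C9 bears the dimethylamide group and no hydrogen, C3 bears a hydrogen, and C4 and C8 each bear a cyano group.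

Cutting C9-C7 and C3-C2 takes the saturated bridge out of the bicycle as one unit. C2-C7 rises to a double bond, and the departing fragment is ethene, `C=C`. What remains is the ring of C9, C10, C11, C3, C4 and C8, six carbons, drawn in the product `CN(C)C(=O)[c:9]1[cH:10][cH:11][cH:3][c:4](C#N)[c:8]1C#N` as an arene ring. The dimethylamide group stays on C9 and the cyano groups stay on C8 and C4, so the three substituents occupy neighbouring ring positions, and C3, C10 and C11 each carry a hydrogen.

Energies are electronic, at B3LYP-D3(BJ)/def2-SVP; the barrier is counted from the minimum at the reactant end of the path; each number in a solvent rests on single points at the gas-phase geometries and is set against the gas phase; 0.5 kcal/mol or less counts as about the same. The calculation gives this step a barrier of 29.6 kcal/mol in the gas phase. The conductor-like model lowers the barrier by 0.5 kcal/mol in acetonitrile and lowers it by 0.3 kcal/mol in toluene: both count as about the same as in the gas phase. SMD raises the barrier by 0.1 kcal/mol in acetonitrile and raises it by 0.5 kcal/mol in toluene: both count as about the same as in the gas phase. Between the conductor-like model and SMD the barrier differs most for toluene: by 0.8 kcal/mol, SMD's being the higher. Charges are IAO charges. The labelled atoms are the bridgeheads C9 and C3, the alkene carbons C10 and C11, the cyano-bearing carbons C4 and C8, and the methylene carbons C2 and C7: at them C9-C7 and C3-C2 break, C2-C7 rises to a double bond, C9-C10, C9-C8, C11-C3 and C3-C4 gain double-bond character, and C10-C11 and C4-C8, double as drawn in the reactant, become bonds of the arene ring. Signs aside, the labelled atoms bear about as much charge at the transition state as at the reactant end of the path. Of every 100 steps computed alike whose labelled atoms bear about as much charge, signs aside, at the transition state, acetonitrile in the conductor-like model lowers the barrier in 46, leaves it about the same in 36 and raises it in 18: this step is one of the 36 with about the same barrier; in SMD acetonitrile leaves this step's barrier about the same.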